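`N#CC[N:5]=[N+:6]=[N-:4].C/[CH:1]=[CH:3]\C1CCC1`

Five atoms make up the ring in which the bonds change: N5, N6 and N4 of the azide chain, and C1 and C3 of the alkene. The step as drawn is `N#CC[N:5]=[N+:6]=[N-:4].C/[CH:1]=[CH:3]\C1CCC1>>C[C@H:1]1[N:5](CC#N)[N:6]=[N:4][C@H:3]1C1CCC1`.

As drawn, from left to right, this step is a 1,3-dipolar cycloaddition of an azide to an alkene.

The azide is `N#CC[N:5]=[N+:6]=[N-:4]`, a chain of three nitrogen atoms. N5 stands at one end and carries a methylene group, which in turn bears the cyano group. N6 stands in the middle with the formal positive charge, and N4 stands at the other end with the formal negative charge. The alkene is `C/[CH:1]=[CH:3]\C1CCC1`. C1 carries a methyl group, C3 carries a cyclobutyl group, and these two groups are drawn cis across the double bond.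

Two bonds form, N5-C1 and N4-C3, and they tie the two ends of the nitrogen chain to the two carbons of the alkene. C1-C3 drops to a single bond, and so does N5-N6. The product is `C[C@@H:1]1[C@H:3](C2CCC2)[N:4]=[N:6][N:5]1CC#N`. In it, N5 still carries the methylene group with the cyano group, while C1 and C3 each hold one hydrogen and keep their methyl and cyclobutyl groups.

Distances and energies along the path come next, and two conventions go with them. Unless the sentence names something else, read every energy as electronic energy at B3LYP-D3(BJ)/def2-SVP in the gas phase and every barrier as measured from the complex of the two partners. The charges are IAO charges and the bond orders are of Wiberg's kind, in the IAO basis.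

The atoms to watch are N5 and C1 on one side of the ring, and N4 and C3 on the other. How far apart do these pairs stand at a point on the way up? 27% into the stretch of the path in which the bonds change, the electronic energy at B3LYP-D3(BJ)/def2-SVP in the gas phase stands at 16.5 kcal/mol above the complex of the two partners; N5-C1 is 2.36 Å long (bond order 0.16), N4-C3 is 2.30 Å long (0.20).

Where does the transition state lie? The transition state lies at 41% of the stretch of the path in which the bonds change.

Is that transition state early or late? Early or late is judged here by the bond orders: on average the two forming bonds have come 33% of their way at the transition state (early under 40%, late over 60%), which makes it early; the place on the way, in per cent of the stretch, is a second measure.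

How high does the saddle point stand? It carries a barrier of 18.0 kcal/mol in electronic energy above the complex of the two partners at B3LYP-D3(BJ)/def2-SVP in the gas phase. Beside it stands a barrier of 22.6 kcal/mol in electronic energy above the complex of the two partners at ωB97M-V/def2-TZVP//B3LYP-D3(BJ)/def2-SVP in the gas phase.

Beyond the saddle point, the same two pairs of atoms come back into view. What do N5-C1 and N4-C3 look like at a point on the far side? 73% into the stretch of the path in which the bonds change, the electronic energy at B3LYP-D3(BJ)/def2-SVP in the gas phase stands at 6.2 kcal/mol above the complex of the two partners; N5-C1 is 1.90 Å long (bond order 0.66), N4-C3 is 1.77 Å long (0.76). The path goes on beyond the point at 73% of that stretch: the energy there is still 30.5 kcal/mol above the minimum at the product end of the path. For the whole step the calculation gives a reaction energy of -24.3 kcal/mol in electronic energy between the minima at the two ends of the path at B3LYP-D3(BJ)/def2-SVP in the gas phase.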